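How high is the barrier of this step, and how far does that number move from one level of theory to the next?

Let us start with the bonds to be made and broken in `COCC1CC[C:8](=[O+:1][O-:9])CC1>>COCC1CC[C:8]2(CC1)[O:1][O:9]2`. C8-O9 forms. C8-O1 drops to a single bond. The drawing shows no bond that breaks outright. In the reactant, O1 carries the positive formal charge and O9 the negative one, and in the product both oxygens are formally uncharged. The product has a three-membered ring that shares one carbon with the six-membered ring, and the methoxymethyl group stays where it was, on the ring carbon across from C8.

As drawn, from left to right, this step is a closure of a carbonyl oxide to a dioxirane.

Before we come to any energy, one convention: the level is B3LYP-D3(BJ)/def2-SVP in the gas phase, the energies are given in electronic energy and a barrier is counted from the reactant at its lowest located minimum, unless something else is named. The saddle point and the minima on both sides were optimised at B3LYP-D3(BJ)/def2-SVP, and each other level here is a single point on those structures. That leaves three questions for you to keep in mind. How high is the barrier at the level of the structures? What does each other level give for the same step? And how large is the shift in each case?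

Begin at home. The step has a barrier of 24.1 kcal/mol at B3LYP-D3(BJ)/def2-SVP in the gas phase, in electronic energy, above the reactant at its lowest located minimum. Going from reactant to product, the calculation finds a reaction energy of -20.9 kcal/mol at B3LYP-D3(BJ)/def2-SVP in the gas phase, in electronic energy, between the reactant and the product, each at its lowest located minimum.

Now take the first single point, where the step has a barrier of 24.4 kcal/mol at B3LYP/6-31G(d)//B3LYP-D3(BJ)/def2-SVP in the gas phase, in electronic energy, above the reactant at its lowest located minimum. The same level yields a reaction energy of -21.6 kcal/mol at B3LYP/6-31G(d)//B3LYP-D3(BJ)/def2-SVP in the gas phase, in electronic energy, between the reactant and the product, each at its lowest located minimum. What is the shift? In electronic energy in the gas phase, the change from B3LYP-D3(BJ)/def2-SVP to B3LYP/6-31G(d)//B3LYP-D3(BJ)/def2-SVP moves the barrier, counted from the reactant at its lowest located minimum, by 0.3 kcal/mol: the two values count as about the same.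

Then we change to ωB97X-D/def2-SVP, which brings a barrier of 25.1 kcal/mol at ωB97X-D/def2-SVP//B3LYP-D3(BJ)/def2-SVP in the gas phase, in electronic energy, above the reactant at its lowest located minimum. For the whole step, this single point yields a reaction energy of -25.0 kcal/mol at ωB97X-D/def2-SVP//B3LYP-D3(BJ)/def2-SVP in the gas phase, in electronic energy, between the reactant and the product, each at its lowest located minimum. And the shift? In electronic energy in the gas phase, the change from B3LYP-D3(BJ)/def2-SVP to ωB97X-D/def2-SVP//B3LYP-D3(BJ)/def2-SVP moves the barrier, counted from the reactant at its lowest located minimum, by 1.0 kcal/mol: the two values count as about the same.

One more single point remains, and there the step has a barrier of 24.2 kcal/mol at ωB97X-D/def2-TZVP//B3LYP-D3(BJ)/def2-SVP in the gas phase, in electronic energy, above the reactant at its lowest located minimum. Reactant and product stand apart by a reaction energy of -23.3 kcal/mol at ωB97X-D/def2-TZVP//B3LYP-D3(BJ)/def2-SVP in the gas phase, in electronic energy, between the reactant and the product, each at its lowest located minimum. One shift remains to read. In electronic energy in the gas phase, the change from B3LYP-D3(BJ)/def2-SVP to ωB97X-D/def2-TZVP//B3LYP-D3(BJ)/def2-SVP moves the barrier, counted from the reactant at its lowest located minimum, by 0.1 kcal/mol: the two values count as about the same.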